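`C=CC[N+:2](=[CH2:9])[O-:8].CC[C:3]#[C:6]C`

Bonds to make: C9-C6 forms and O8-C3 forms. Those are the two new bonds. I read the rest off the drawings. C9-N2 is drawn double in `C=CC[N+:2](=[CH2:9])[O-:8]` and drops to a single bond. C6-C3 is the triple bond of `CC[C:3]#[C:6]C`, and in the product it is drawn double. N2 carries the formal plus and O8 the formal minus; both charges are gone in `C=CC[N:2]1[CH2:9][C:6](C)=[C:3](CC)[O:8]1`. The product holds a ring of five atoms: N2, C9, C6, C3, O8. The reacting atoms form a ring of five at the transition state as well.

One saddle point, then. How high is it? And which number do I mean when I say that? I fix a convention before anything else: the level is ωB97M-V/def2-TZVP//B3LYP-D3(BJ)/def2-SVP in the gas phase and the energies are given in electronic energy, unless something else is named; a barrier is counted from the separated molecules.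

In that convention the calculation finds a barrier of 14.3 kcal/mol in electronic energy above the separated molecules at ωB97M-V/def2-TZVP//B3LYP-D3(BJ)/def2-SVP in the gas phase. That is my reference number.

Now I change the kind of energy, one rung at a time. With the vibrational ground level included I get a barrier of 15.5 kcal/mol in electronic energy with zero-point energy above the separated molecules at ωB97M-V/def2-TZVP//B3LYP-D3(BJ)/def2-SVP in the gas phase. Next rung, thermal terms: the computed value is a barrier of 14.9 kcal/mol in enthalpy above the separated molecules at ωB97M-V/def2-TZVP//B3LYP-D3(BJ)/def2-SVP in the gas phase. What does the step to free energy do? On the geometry level, going from electronic energy to free energy (harmonic, 1 atm) at B3LYP-D3(BJ)/def2-SVP in the gas phase raises the barrier, counted from the separated molecules, by 15.8 kcal/mol. For the same saddle point this comes out as a barrier of 30.1 kcal/mol in free energy (harmonic, 1 atm) above the separated molecules at ωB97M-V/def2-TZVP//B3LYP-D3(BJ)/def2-SVP in the gas phase.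

The soft vibrations get their own treatment. With it the step shows a barrier of 29.6 kcal/mol in free energy (low modes after Grimme, 1 atm) above the separated molecules at ωB97M-V/def2-TZVP//B3LYP-D3(BJ)/def2-SVP in the gas phase.

Then the standard state. The standard state of a free energy for dissolved species is a fixed reference concentration of one mole per litre for every species, in place of a reference pressure. Changing to it, I arrive at a barrier of 27.7 kcal/mol in free energy (low modes after Grimme, 1 M) above the separated molecules at ωB97M-V/def2-TZVP//B3LYP-D3(BJ)/def2-SVP in the gas phase.

Same saddle point throughout. Now the other question: from where do I count? There are two reacting molecules here, and I have a second place to start from. For that start the model yields a barrier of 19.8 kcal/mol in electronic energy above the complex of the two partners at ωB97M-V/def2-TZVP//B3LYP-D3(BJ)/def2-SVP in the gas phase. And in free energy from that zero it yields a barrier of 21.3 kcal/mol in free energy (low modes after Grimme, 1 M) above the complex of the two partners at ωB97M-V/def2-TZVP//B3LYP-D3(BJ)/def2-SVP in the gas phase. How far apart do the two zeros lie on the geometry level? There, counted from the complex of the two partners the barrier in electronic energy at B3LYP-D3(BJ)/def2-SVP in the gas phase is 7.8 kcal/mol higher than counted from the separated molecules. Keep basis-set superposition in mind: with a double-zeta basis, partners that sit close use each other's basis functions, so the complex and the saddle point both come out a few kcal/mol too low relative to the separated molecules.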